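The fluoro member: `[CH3:5][OH:8].FC[CH:3]=[O:6]>>[CH2:5]=[O:8].FC[CH2:3][OH:6]`. The 3-fluorophenyl member: `[CH3:5][OH:8].Fc1cccc(C[CH:3]=[O:6])c1>>[CH2:5]=[O:8].Fc1cccc(C[CH2:3][OH:6])c1`.

Read from left to right, both reactions drawn here are of one class: each is an uncatalysed transfer of two hydrogens from an alcohol to a carbonyl group.

What stays the same in both reactions is the alcohol, methanol, `[CH3:5][OH:8]`, and the carbonyl end of its partner. Methanol gives up two hydrogens: H8 from its oxygen O8 and H5 from its carbon C5. The carbonyl carbon of the aldehyde is C3, and its oxygen is O6. Two bonds break, H5-C5 and O8-H8, and two bonds form, H5-C3 and H8-O6. C5-O8 rises to a double bond, and C3-O6 drops to a single bond. The fluoro member has the aldehyde `[O:6]=[CH:3]CF`, and the 3-fluorophenyl member has the aldehyde `[O:6]=[CH:3]Cc1cccc(F)c1`. In each, C3 is joined to one unlabelled methylene carbon, and that carbon carries the one group that is changed: a fluorine atom in the fluoro member, and a phenyl ring with fluorine meta to the methylene in the 3-fluorophenyl member. The group sits next to C3, on no atom of the four bonds that form or break. In both reactions methanol becomes formaldehyde, `C=O`. The aldehydes become the primary alcohols `OCCF` and `OCCc1cccc(F)c1`.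

The barriers are told at B3LYP-D3(BJ)/def2-SVP, in the gas phase, all of them; at 1.0 kcal/mol or less a gap counts as too close to call; the two barriers have one kind of zero: the separated molecules; both kinds of energy are asked on one set of geometries, optimised at B3LYP-D3(BJ)/def2-SVP, with the harmonic frequencies from there; a free energy here means 298.15 K and an ideal gas at 1 atm for every molecule; from two separated molecules a barrier in free energy also counts the free motion that is lost when the two move as one at the saddle point, which the electronic energy leaves out.

In electronic energy, the fluoro member has a barrier of 19.6 kcal/mol and the 3-fluorophenyl member one of 21.0 kcal/mol; the fluoro member's is the lower by 1.4 kcal/mol.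

For the fluoro member the barrier in free energy is 29.4 kcal/mol, for the 3-fluorophenyl member it is 30.9 kcal/mol; the gap is 1.5 kcal/mol, and the lower barrier is the fluoro member's.

Going from electronic energy to free energy, the barrier of the fluoro member moves by +9.8 kcal/mol, that of the 3-fluorophenyl member by +9.9 kcal/mol: the gap (the 3-fluorophenyl member's barrier less the fluoro member's) goes from +1.4 kcal/mol to +1.5 kcal/mol and so moves by 0.1 kcal/mol.

Taking the counted pairs of the class together, 250 pairs of 226 reactions, the same change of the kind of energy moves a barrier by 9.8 kcal/mol in the median and a pair's gap by 0.5 kcal/mol, sizes without sign; eight of ten gaps move by 0.9 kcal/mol or less; among the 136 pairs with a called gap in electronic energy the order is the same in free energy for 110, the other way round for none and too close to call for 26; this pair is one of those counted.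

Where a further pair of the class comes in, the gap in free energy is estimated as the gap in electronic energy, plus or minus 0.9 kcal/mol in eight cases of ten; the barriers themselves move at least twice as far: 9.8 kcal/mol in the median against 0.5 kcal/mol; none of these numbers says how accurate the harmonic treatment is.

This pair's gap moves by 0.1 kcal/mol, within the 0.9 kcal/mol that eight of ten keep; the pair's order holds: the fluoro member has the lower barrier in electronic energy and in free energy.

How often such an estimate holds was counted on some computed cases of the class; for further cases it may hold less often.

B3LYP-D3(BJ)/def2-SVP puts the electronic barriers too low: on the same geometries ωB97M-V/def2-TZVP gives 29.0 kcal/mol for the fluoro member and 29.7 kcal/mol for the 3-fluorophenyl member.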